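`CC(=O)N[c:1]1nc[cH:4][n:5][n:3]1.Fc1ccc([C:7]#[CH:8])cc1`

Two groups stand on the reacting carbons as drawn: an acetylamino group on C1 and a fluorophenyl group on C7, while C4 and C8 each carry a hydrogen. Partner A is `CC(=O)N[c:1]1nc[cH:4][n:5][n:3]1`, which bears C1, N3, C4 and N5, and partner B is `[CH:8]#[C:7]c1ccc(F)cc1`, which bears C7 and C8. In the ring of partner A, C1 is bonded to N3, C4 to N5, and N3 to N5. Drawn whole, the step is `CC(=O)N[c:1]1nc[cH:4][n:5][n:3]1.Fc1ccc([C:7]#[CH:8])cc1>>CC(=O)N[c:1]1nc[cH:4][c:7](-c2ccc(F)cc2)[cH:8]1.[N:5]#[N:3]`. The step drawn here, read from left to right, is a Diels-Alder reaction of a triazine or pyridazine with an alkyne in which dinitrogen leaves in the same kinetic step. From the saddle point the path followed at this level leads down to the aromatic ring and dinitrogen and passes the bicyclic adduct's geometry without stopping at a minimum.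

The drawing fixes the bookkeeping: C1-C8 and C4-C7 form, C1-N3 and N5-C4 break, and N3 and N5 depart as `N#N`, leaving `CC(=O)Nc1cc(-c2ccc(F)cc2)ccn1`. The drawing leaves several questions open. How far has each of these bonds come at the saddle point? Do the new bonds move as a pair, and do the old ones? Which partner gives electrons, and what does it cost to bend each partner into shape?

Bond orders are Wiberg bond orders in the IAO basis and charges are IAO charges, at B3LYP-D3(BJ)/def2-SVP. The saddle point shows lengths of 2.08 Å for C1-C8 and 2.17 Å for C4-C7 and 1.41 Å for C1-N3 and 1.38 Å for N5-C4 at the transition state. The two ring bonds start out with C1-N3 at 1.35 Å at the reactant end of the path and N5-C4 at 1.33 Å. In terms of bond order, C1-C8 has covered 30% of the way to its product bond order at the transition state, and C4-C7 has covered 26% of the way to its product bond order. On the breaking side, C1-N3 has covered 15% of the way to its product bond order, and N5-C4 has covered 15% of the way to its product bond order. Within each pair, along the path C1-C8 and C4-C7 change together, and along the path N5-C4 and C1-N3 change together. Between the pairs, along the path C1-C8 changes before N5-C4. The path runs in two stages through a single transition state, with no minimum between them. Where between reactant and product does the saddle point lie? The saddle point is early, and on average the four forming and breaking bonds stand at 21% of their change in bond order at the transition state.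

Which way does charge move? In the calculation, partner B has given up 0.05 e of charge at the transition state, and partner A has taken up 0.05 e of charge at the transition state. Among the frontier orbitals, the gap from the HOMO of partner B to the LUMO of partner A at B3LYP-D3(BJ)/def2-SVP, 4.2 eV, is smaller than the gap from the HOMO of partner A to the LUMO of partner B at B3LYP-D3(BJ)/def2-SVP, 5.6 eV.

How high is the climb? Barriers are counted from the complex of the two partners; unless something else is named they are given in electronic energy with zero-point energy, in the gas phase, at ωB97M-V/def2-TZVP//B3LYP-D3(BJ)/def2-SVP. The calculation arrives at a barrier in electronic energy with zero-point energy above the complex of the two partners at ωB97M-V/def2-TZVP//B3LYP-D3(BJ)/def2-SVP in the gas phase that comes to 33.6 kcal/mol. What does the bending of each partner cost? The 25.1 kcal/mol of electronic energy to distort partner A, the 15.0 kcal/mol of electronic energy to distort partner B and the electronic interaction energy of -17.2 kcal/mol between them add up to the barrier of 22.9 kcal/mol in electronic energy above the separated molecules at B3LYP-D3(BJ)/def2-SVP in the gas phase. The step ends with a reaction energy of -91.6 kcal/mol in electronic energy with zero-point energy between the minima at the two ends of the path at ωB97M-V/def2-TZVP//B3LYP-D3(BJ)/def2-SVP in the gas phase.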